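`[CH:9]#[N+:1][O-:2].O=C1C=CC(=O)N1C[CH:10]=[CH2:5]`
`[CH:9]#[N+:1][O-:2].C=CCN1C(=O)[CH:6]=[CH:4]C1=O`

Look at what all three paths have in common. You start from the same two molecules, the open-chain `[CH:9]#[N+:1][O-:2]` and the ring molecule `C=CCN1C(=O)C=CC1=O`, and each time the open-chain partner adds across a carbon-carbon double bond of the ring molecule. Its carbon, C9, and its oxygen, O2, each take a new partner, two bonds form, and the reacting atoms make a ring of five atoms at the transition state.

What differs, then? The ring molecule carries two carbon-carbon double bonds: C10-C5 at the end of the chain on the ring nitrogen, and C6-C4 inside the ring. Take the chain double bond. On path 2, `[CH:9]#[N+:1][O-:2].O=C1C=CC(=O)N1C[CH:10]=[CH2:5]>>O=C1C=CC(=O)N1C[C@H:10]1[CH:9]=[N:1][O:2][CH2:5]1`, C9-C10 and O2-C5 form, C9-N1 drops to a double bond, and C10-C5 drops to a single bond. Path 1, `[CH:9]#[N+:1][O-:2].O=C1C=CC(=O)N1C[CH:10]=[CH2:5]>>O=C1C=CC(=O)N1C[C@@H:10]1[O:2][N:1]=[CH:9][CH2:5]1`, uses that chain double bond with its ends exchanged: C9-C5 and O2-C10 form, C9-N1 drops to a double bond, and C5-C10 drops to a single bond. Path 3, `[CH:9]#[N+:1][O-:2].C=CCN1C(=O)[CH:6]=[CH:4]C1=O>>C=CCN1C(=O)[C@@H:6]2[CH:9]=[N:1][O:2][C@@H:4]2C1=O`, leaves the chain as it is: C9-C6 and O2-C4 form, C9-N1 drops to a double bond, and C6-C4 drops to a single bond.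

That leaves you with two open questions. Which double bond gives the smallest barrier? And on the chain, which orientation gives the smaller one?

Begin with the new bonds, and with the measures you will need: the charges are IAO charges and the bond orders are of Wiberg's kind, in the IAO basis, at B3LYP-D3(BJ)/def2-SVP. Follow the chain double bond with C9 heading for C10: the two forming bonds have made 28% of their change in bond order on average at the transition state of path 2. Exchange the ends, with C9 heading for C5: the two forming bonds have made 27% of their change in bond order on average at the transition state of path 1. Go to the ring, with C9 heading for C6: the two forming bonds have made 27% of their change in bond order on average at the transition state of path 3. Where on the way do these three saddle points stand? The transition state is early in all three paths.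

How high are the barriers? You need one convention before you read them: energies are given in electronic energy at ωB97M-V/def2-TZVP//B3LYP-D3(BJ)/def2-SVP in the gas phase, unless something else is named, and a barrier is counted from the separated molecules. In the calculation, in rising order of the barrier in electronic energy above the separated molecules at ωB97M-V/def2-TZVP//B3LYP-D3(BJ)/def2-SVP in the gas phase: path 3, 10.8 kcal/mol; path 1, 12.4 kcal/mol; path 2, 14.3 kcal/mol. Set path 1 beside path 3: the barrier in electronic energy above the separated molecules at ωB97M-V/def2-TZVP//B3LYP-D3(BJ)/def2-SVP in the gas phase of path 1 lies 1.6 kcal/mol above that of path 3, and path 3 is favoured over path 1, of the paths computed. Now set path 2 beside path 3: the barrier in electronic energy above the separated molecules at ωB97M-V/def2-TZVP//B3LYP-D3(BJ)/def2-SVP in the gas phase of path 2 lies 3.5 kcal/mol above that of path 3.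

What sets the three transition states apart? Ask, to begin with, how evenly the two new bonds form. In rising order of the synchronicity at the transition state: path 1, 0.80, and path 3, 0.83, about the same; path 2, 0.90. Then take the carbon that every path brings in. In rising order of the charge on C9 at the transition state: path 2, -0.15 e; path 1, -0.12 e, and path 3, -0.12 e, about the same. Its oxygen partner comes next, and path by path you meet O2 with a charge of -0.31 e at the transition state of path 2, O2 with a charge of -0.33 e at the transition state of path 1 and O2 with a charge of -0.27 e at the transition state of path 3. What about the carbon that receives C9? Here you find C10 with a charge of -0.16 e at the transition state of path 2, C5 with a charge of -0.29 e at the transition state of path 1 and C6 with a charge of -0.19 e at the transition state of path 3. And the carbon that receives O2? The calculation has C5 with a charge of -0.25 e at the transition state of path 2, C10 with a charge of -0.11 e at the transition state of path 1 and C4 with a charge of -0.16 e at the transition state of path 3.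

Now the products of the three paths. In rising order of the reaction energy in electronic energy between the separate, relaxed molecules of the two sides at ωB97M-V/def2-TZVP//B3LYP-D3(BJ)/def2-SVP in the gas phase: path 1, -51.8 kcal/mol; path 2, -50.4 kcal/mol; path 3, -48.2 kcal/mol. Does the reaction energy go along with the barrier here?

Among the three paths, in two of the three pairs that differ in both, the lower barrier in electronic energy above the separated molecules at ωB97M-V/def2-TZVP//B3LYP-D3(BJ)/def2-SVP in the gas phase goes with the higher reaction energy between the separate, relaxed molecules of the two sides, in the other one with the lower: the two do not go one way together.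

Turn last to the barriers from the method that produced the structures. For the chain addition with C9 on C10 you find a 9.3 kcal/mol barrier in electronic energy above the separated molecules at B3LYP-D3(BJ)/def2-SVP in the gas phase on path 2. With the ends exchanged there stands a 7.1 kcal/mol barrier in electronic energy above the separated molecules at B3LYP-D3(BJ)/def2-SVP in the gas phase on path 1. The ring double bond comes to a 6.3 kcal/mol barrier in electronic energy above the separated molecules at B3LYP-D3(BJ)/def2-SVP in the gas phase on path 3.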